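The forecaster thought at once of a three-atom unit adding across a carbon-carbon double bond in a single event. As drawn, `[CH:6]#[N+:4][NH-:8]` offers C6 at one end and N8 at the other, with N4 between them, and `CO/[CH:2]=[CH:5]/C` offers C2, which carries the methoxy group, and C5, which carries a methyl group. The product `CO[C@@H:2]1[CH:6]=[N:4][NH:8][C@H:5]1C` is a ring of five atoms. C6-C2 forms and N8-C5 forms. To fix the names: partner A is `[CH:6]#[N+:4][NH-:8]`, which bears N4, C6 and N8, and partner B is `C/[CH:5]=[CH:2]/OC`, which bears C2 and C5.

What would one need to know to estimate a barrier from this alone? The forecaster reasoned that the methoxy group pushes electron density toward C5, and it reasoned that C2 is the poorer end of the alkene. It thought of C6 as the electrophilic end of the three-atom unit and of N8 as the nucleophilic end. To the forecaster this pairing of ends was the mismatched one, so the barrier should stand above that of the other orientation. It expected a moderate height all the same, because the forecaster judged the three-atom unit to be reactive. The cost of organising two molecules from their complex was expected to add to it.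

How long would the two new contacts be at the saddle point? The forecaster argued that poor polar matching should give a fairly balanced geometry. It expected the carbon-carbon contact to be the tighter one, since the forecaster assumed that bonding to the dipole carbon usually runs ahead. The methyl group on C5 was expected to keep N8 at a greater distance. With both contacts well away from their final values and a ring closure thought to release energy, the forecaster concluded that the transition state should be early.

Now the calculation, question by question. Is there anything between the reactants and the ring? Along the computed path, the path has a single stage, and the saddle point has a single imaginary frequency of 425i cm-1. Where does the carbon-carbon contact stand there? The optimised structure has C6-C2 at 2.22 Å at the transition state, against C6-C2 at 1.52 Å at the product end of the path. On this distance, the blind forecast of 2.20 Å for C6-C2 at the transition state came out 0.02 Å too short, which counts as a hit. The nitrogen end is the next thing to check: the same structure places N8-C5 at 2.43 Å, and the ring ends with N8-C5 at 1.47 Å at the product end of the path. The blind forecast of 2.45 Å for N8-C5 at the transition state came out 0.02 Å too long, which counts as a hit.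

Distances alone do not say how much bonding is present, and a measure has to be named: the charges are IAO charges and the bond orders are of Wiberg's kind, in the IAO basis, at B3LYP-D3(BJ)/def2-SVP. By that measure C6-C2 has covered 30% of the way to its product bond order at the transition state, and N8-C5 has covered 24% of the way to its product bond order. Averaging is done for us too: on average the two forming bonds stand at 27% of their change in bond order. As to the position of the saddle point along the path, the blind forecast that the transition state would be early holds: this is an early transition state.

What does it cost to reach this geometry? A convention comes before any energy: barriers are counted from the complex of the two partners; unless something else is named they are given in free energy (low modes after Grimme, 1 M), in the gas phase, at ωB97M-V/def2-TZVP//B3LYP-D3(BJ)/def2-SVP. Bending the fragments is one part of the bill, and the electronic distortion energy of partner B at B3LYP-D3(BJ)/def2-SVP in the gas phase, 6.3 kcal/mol, is smaller than that of partner A, 15.4 kcal/mol. Against this stands an electronic interaction energy of -12.3 kcal/mol between the two distorted partners at the transition state at B3LYP-D3(BJ)/def2-SVP in the gas phase. Does the choice of functional matter? Across the methods tried, the barrier in free energy (low modes after Grimme, 1 M) above the complex of the two partners in the gas phase, always with the saddle point and the minima on both sides as optimised at B3LYP-D3(BJ)/def2-SVP, comes to 16.6 kcal/mol at B3LYP-D3(BJ)/def2-SVP, 16.7 kcal/mol at B3LYP-D3(BJ)/def2-TZVP, 17.3 kcal/mol at M06-2X/6-31G(d), 18.0 kcal/mol at ωB97X-D/6-311+G(d,p) and 18.1 kcal/mol at ωB97M-V/def2-TZVP. The other end of the path lies at a -51.9 kcal/mol reaction energy in free energy (low modes after Grimme, 1 M) between the minima at the two ends of the path at ωB97M-V/def2-TZVP//B3LYP-D3(BJ)/def2-SVP in the gas phase. The height that is to be judged is a barrier of 18.1 kcal/mol in free energy (low modes after Grimme, 1 M) above the complex of the two partners at ωB97M-V/def2-TZVP//B3LYP-D3(BJ)/def2-SVP in the gas phase. Concerning that height, the blind forecast of 16.0 kcal/mol for the barrier in free energy (low modes after Grimme, 1 M) above the complex of the two partners at ωB97M-V/def2-TZVP//B3LYP-D3(BJ)/def2-SVP in the gas phase came out 2.1 kcal/mol too low.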